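Groups on the reacting atoms come first, read off `[CH2:6]=[N+:1]=[N-:9].C/[CH:5]=[N:3]/c1ccc(F)cc1>>C[C@@H:5]1[CH2:6][N:1]=[N:9][N:3]1c1ccc(F)cc1`. The step drawn here, read from left to right, is a 1,3-dipolar cycloaddition of a diazo compound to an imine.

The diazo partner is diazomethane, `[CH2:6]=[N+:1]=[N-:9]`. C6 is a bare methylene end with two hydrogens on it, N1 in the middle carries the formal plus charge, and the terminal N9 carries the formal minus charge. No substituent stands anywhere on this chain of three atoms. The imine partner is `C/[CH:5]=[N:3]/c1ccc(F)cc1`. C5 carries a methyl group and one hydrogen. N3 carries a para-fluorophenyl group, attached through the ring carbon opposite the fluorine, and it has no hydrogen. The methyl group and the aryl group are drawn trans across the double bond C5-N3.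

C6 and N9 are the two ends of the diazo chain, and C5 and N3 are the two atoms of the imine double bond. The drawing pairs them carbon to carbon and nitrogen to nitrogen. Two bonds form: C6-C5 and N9-N3. C6-N1 drops to a single bond, and C5-N3 drops to a single bond as well. Between N1 and N9 the drawing has a double bond on both sides of the arrow.

What is new in the product, `C[C@@H:5]1[CH2:6][N:1]=[N:9][N:3]1c1ccc(F)cc1`, is a five-membered ring of two carbons and three nitrogens, neutral at every atom. C5 is now a stereocentre, drawn as one configuration, and N3 bears its aryl group on a ring nitrogen with three single bonds.

Geometries from B3LYP-D3(BJ)/def2-SVP; on them electronic energies in the gas phase, barriers from the separated molecules. This step's barrier is 20.8 kcal/mol at B3LYP/def2-SVP and 13.9 kcal/mol at B3LYP-D3(BJ)/def2-SVP: it moves by -6.9 kcal/mol. Over 61 steps of the class, computed alike, that change has a median of -8.5 kcal/mol; its middle eight tenths run from -10.2 kcal/mol to -6.6 kcal/mol: this step lies inside that span. Add the class's median to a barrier at B3LYP/def2-SVP: in eight of ten or more of these steps the sum lay within 1.9 kcal/mol of the barrier at B3LYP-D3(BJ)/def2-SVP; on a next step of the class allow for as much. On this step itself 20.8 kcal/mol with the median added gives 12.3 kcal/mol, 1.6 kcal/mol from the 13.9 kcal/mol at B3LYP-D3(BJ)/def2-SVP: within that allowance; with nothing added the two barriers lie 6.9 kcal/mol apart; this step is one of the 61 steps counted.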